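What happens in this step, and how high is its barrier?

Let us read the groups off the structures as drawn: `C/[N+:6]([CH2-:3])=[CH:2]/[C:5](C)=O.CCO[C:1]#[CH:8]>>CCO[C:1]1=[CH:8][C@H:2]([C:5](C)=O)[N:6](C)[CH2:3]1`. As drawn, from left to right, this step is a 1,3-dipolar cycloaddition of an azomethine ylide to an alkyne. In the ylide, N6 carries a methyl group and the formal positive charge. One neighbour of N6 is C3, a methylene end with the formal negative charge. The other is C2, joined to N6 by a double bond; C2 bears one hydrogen and an acetyl group, whose carbonyl carbon is C5. In the alkyne, C1 bears an ethoxy group through its oxygen, and C8 bears one hydrogen. Two bonds form: C2-C8 joins the acetyl-bearing carbon to the hydrogen-bearing end of the alkyne, and C3-C1 joins the methylene end to the ethoxy-bearing end. The triple bond C1-C8 drops to a double bond. The product is a neutral five-membered ring holding that double bond. Its nitrogen is an uncharged amine, bonded to C2 by a single bond, and C2 is a stereocentre.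

The class here is one where two molecules meet at the saddle point; the barriers stand above the separated molecules, and B3LYP-D3(BJ)/def2-SVP, gas phase, supplied energies, geometries and harmonic frequencies. A barrier with zero-point energy is the electronic barrier plus the change in the energy that vibrations retain at absolute zero. The electronic barrier of this step, 2.9 kcal/mol, becomes 3.6 kcal/mol with zero-point energy: the correction amounts to +0.7 kcal/mol. Over 209 counted steps of the class: a median correction of +1.2 kcal/mol, +0.7 kcal/mol to +1.6 kcal/mol for four in five; this step's correction lies at the lower end of that range. To estimate a further step of this class, add 1.2 kcal/mol to its electronic barrier and expect to be within 0.5 kcal/mol, as for at least four in five counted steps. This step's own sum, 4.1 kcal/mol, misses the computed 3.6 kcal/mol by 0.5 kcal/mol: inside the margin.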